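`O=[S@@:2]1[CH2:8][C:5](c2ccccc2Cl)=[CH:4][CH2:6][O:7]1>>O=[S:2]=[O:7].Clc1ccccc1[C:5](=[CH2:8])[CH:4]=[CH2:6]`

`O=[S@@:2]1[CH2:8][CH:5]=[CH:4][CH2:6][O:7]1>>O=[S:2]=[O:7].[CH2:8]=[CH:5][CH:4]=[CH2:6]`

One class holds both reactions shown: taken from left to right as drawn, either one is a retro-hetero-Diels-Alder loss of sulfur dioxide from a sultine to a diene.

The single change between the two structures sits on C5: the 2-chlorophenyl member carries a 2-chlorophenyl group there, the hydrogen member a hydrogen atom. The left-hand side of each reaction is one molecule, a six-membered ring closed by S2, C8, C5, C4, C6 and O7, with a further oxygen doubly bonded to S2. The right-hand side is two molecules: sulfur dioxide and an open diene, its chain running C8, C5, C4, C6. In both members two ring bonds are gone on the right, C8-S2 and C6-O7, so the ring is open. C8-C5 rises to a double bond and C4-C6 rises to a double bond, while C5-C4 drops to a single bond. O7-S2 rises to a double bond, which gives sulfur dioxide its second double bond. The changed group stands directly on C5, an atom whose bonds change, and C5 is next to C8, which loses S2. On the right-hand side it stands on the same atom, now an inner carbon of the diene, bonded to C8 and C4.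

In the solvent model no structure is relaxed again: reactants and products stand as optimised in the gas phase; lower means more negative or less positive, and a lower member is named only where the two differ by more than 1.0 kcal/mol; neither the kind of energy nor the level changes: each number is an electronic reaction energy at B3LYP-D3(BJ)/def2-SVP; for both members the reaction energy is taken between the separate, relaxed molecules of the two sides, right-hand side less left-hand side.

The 2-chlorophenyl member has a reaction energy of 16.9 kcal/mol in the gas phase, the hydrogen member one of 14.4 kcal/mol, so that the hydrogen member lies 2.5 kcal/mol lower.

In a conductor-like polarizable continuum model of acetonitrile, 17.2 kcal/mol is computed as the reaction energy of the 2-chlorophenyl member, 15.5 kcal/mol as that of the hydrogen member: the hydrogen member is lower in reaction energy by 1.7 kcal/mol.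

The difference, the hydrogen member's reaction energy less the 2-chlorophenyl member's, is itself a reaction energy: that of a formal exchange, the hydrogen member's reaction run forwards and the 2-chlorophenyl member's run backwards.

The shifts from the gas phase to the conductor-like model of acetonitrile are +0.3 kcal/mol (the 2-chlorophenyl member) and +1.1 kcal/mol (the hydrogen member); that takes the difference from -2.5 kcal/mol to -1.7 kcal/mol: a change of 0.8 kcal/mol.

From 221 reactions of this class 240 pairs were formed and counted: by size, reaction energies shift by 0.6 kcal/mol in the median and differences change by 0.3 kcal/mol; eight in ten differences change by no more than 0.7 kcal/mol; a lower member can be named in the gas phase in 132 pairs: in the conductor-like model of acetonitrile the same member is lower in 120, the other in none, and the call is too close in 12; this pair was itself counted.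

Looking ahead to the next pair of this class, the difference in the conductor-like model of acetonitrile can be put equal to the one in the gas phase, a rule that is off by 0.7 kcal/mol or less eight times out of ten; of the 132 ranked pairs the ranking survives in 120; single reaction energies are shifted at least twice as much, 0.6 kcal/mol against 0.3 kcal/mol in the median; the accuracy of the continuum model is not what these counts test.

Held against that rule, this pair's difference changes by 0.8 kcal/mol, outside the rule's 0.7 kcal/mol; the ranking is the same both times: the hydrogen member lies lower in the gas phase and in the conductor-like model of acetonitrile.

How often such an estimate holds was counted on some computed cases of the class; for further cases it may hold less often.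

A basis as small as def2-SVP describes oxidised sulfur poorly. On the same geometries the more reliable ωB97M-V/def2-TZVP gives gas-phase reaction energies of +10.1 kcal/mol for the 2-chlorophenyl member and +8.8 kcal/mol for the hydrogen member. In acetonitrile, by the same solvent shifts as above, they become +10.4 kcal/mol for the 2-chlorophenyl member and +9.9 kcal/mol for the hydrogen member, so there the two reaction energies are too close to rank.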